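How much energy does the step `CC(C)[N:3]=[N+:7]=[N-:1].Fc1cc(F)cc([C:9]#[N:5])c1>>CC(C)[n:3]1[n:7][n:1][n:5][c:9]1-c1cc(F)cc(F)c1` demand? The step drawn here, read from left to right, is a 1,3-dipolar cycloaddition of an organic azide to a cyano group. Partner A is `CC(C)[N:3]=[N+:7]=[N-:1]`, which bears N1, N3 and N7, and partner B is `[N:5]#[C:9]c1cc(F)cc(F)c1`, which bears N5 and C9. In partner A an isopropyl group sits on N3, and the chain of nitrogen atoms runs from N3 through N7 to N1, the open end. In partner B, C9 is triply bonded to N5 and also carries a benzene ring with two fluorine atoms on it. Reading the two drawings, N3 has to bond to C9 and N1 to N5. Two bonds form, N3-C9 and N1-N5, and a five-membered ring of N3, N7, N1, N5 and C9 closes. The isopropyl group ends up on N3 of that ring and the fluorinated benzene ring on C9. Does this take one stage or more, and how long are the new bonds at the saddle point?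

The path runs in one stage. The saddle point, with a single imaginary frequency of 449i cm-1, has lengths of 1.92 Å for N3-C9 and 2.13 Å for N1-N5 at the transition state. How far has each bond come there? Charges are IAO charges and bond orders are Wiberg bond orders in the IAO basis, at B3LYP-D3(BJ)/def2-SVP. The new bonds carry a bond order of 0.42 for N3-C9 at the transition state and a bond order of 0.35 for N1-N5. The bonds already present in the partners carry a bond order of 1.38 for N3-N7, a bond order of 2.15 for N7-N1 and a bond order of 2.43 for C9-N5. Expressed as progress, N3-C9 stands at 33% of its change in bond order, and N1-N5 stands at 26% of its change in bond order. The saddle point is early.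

Which partner gives electrons? Among the frontier orbitals, the gap from the HOMO of partner B to the LUMO of partner A at B3LYP-D3(BJ)/def2-SVP, 7.1 eV, is larger than the gap from the HOMO of partner A to the LUMO of partner B at B3LYP-D3(BJ)/def2-SVP, 4.8 eV. The open end of partner A carries -0.19 e on N1 at the reactant end of the path and then -0.07 e on N1 at the transition state. The cyano group of partner B holds -0.23 e on N5 at the reactant end of the path and then -0.27 e on N5 at the transition state.

What does it cost to bend each partner into shape, and how high is the barrier? For the energies, unless something else is named, barriers are counted from the complex of the two partners and given in electronic energy, in the gas phase, at ωB97M-V/def2-TZVP//B3LYP-D3(BJ)/def2-SVP. In the calculation, the electronic distortion energy of partner A at B3LYP-D3(BJ)/def2-SVP in the gas phase, 23.0 kcal/mol, is larger than that of partner B, 12.0 kcal/mol. Set against that cost is an electronic interaction energy of -16.0 kcal/mol between the two distorted partners at the transition state at B3LYP-D3(BJ)/def2-SVP in the gas phase. The climb to the saddle point comes to a 28.6 kcal/mol barrier at ωB97M-V/def2-TZVP//B3LYP-D3(BJ)/def2-SVP in the gas phase, in electronic energy, above the complex of the two partners. Where does the step end? The path closes with a -29.7 kcal/mol reaction energy at ωB97M-V/def2-TZVP//B3LYP-D3(BJ)/def2-SVP in the gas phase, in electronic energy, between the minima at the two ends of the path.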